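For the step `CC(C)(C)[C:8](=[O:2])[Si:5](C)(C)C>>CC(C)(C)[C:8][O:2][Si:5](C)(C)C`, what do the bonds Si5-O2, Si5-C8 and C8-O2 have to do, and what barrier belongs to the step?

As drawn, from left to right, this step is a 1,2-shift of silicon from carbon to oxygen in an acylsilane.

The bond to be made is Si5-O2, and the bond to be broken is Si5-C8. A third bond changes in the same step: C8-O2 drops to a single bond. The reactant is one molecule with a carbonyl group. C8 is the carbonyl carbon, O2 is the carbonyl oxygen, and the two are joined by a double bond as drawn. C8 has three neighbours: O2, Si5 and the quaternary carbon of a tert-butyl group. Si5 has four neighbours: C8 and three methyl groups, and with these methyl groups it makes up a trimethylsilyl group. O2 has one neighbour, C8. No atom of the reactant bears a formal charge, and neither side of the arrow shows a ring. The tert-butyl group stays on C8 and the three methyl groups stay on Si5, and the bonds to these groups stand outside the change. Every hydrogen sits on a methyl group, on both sides of the arrow. Both sides hold one molecule, built from the same atoms. New in the product is the Si5-O2 bond: O2 now bears C8 and Si5, and Si5 bears O2 and its three methyl groups. C8 now bears O2 and the tert-butyl group, with two neighbours and a hydrogen on neither bond. Drawn this way, C8 is a carbene carbon.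

B3LYP-D3(BJ)/def2-SVP, gas phase, for energies, geometries and harmonic frequencies alike; in this class one molecule passes through the saddle point, and both barriers count from the reactant at its lowest located minimum. Zero-point energy is what a molecule's vibrations keep at absolute zero; a barrier takes in its change from starting point to saddle point. In electronic energy 36.6 kcal/mol, with zero-point energy 35.2 kcal/mol: this reaction's correction comes to -1.4 kcal/mol. Four in five of 81 counted reactions of the class show a correction from -1.1 kcal/mol to -0.4 kcal/mol, median -0.7 kcal/mol. For a further reaction of the class: its electronic barrier less 0.7 kcal/mol, margin 0.4 kcal/mol: enough in at least four of five counted reactions. Here: 36.6 kcal/mol less 0.7 kcal/mol leaves 35.9 kcal/mol, against 35.2 kcal/mol computed: 0.7 kcal/mol apart, outside the margin. This step's electronic barrier is better taken from ωB97M-V/def2-TZVP, which on the same geometries gives 29.2 kcal/mol.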